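Begin with what sits on the reacting atoms, as drawn in `CC(C)[C:7]([N:4]=[CH2:3])=[CH2:9].C[CH:5]=O>>CC(C)/[C:7](=[N:4]/[CH2:3][C:5](C)=O)[CH3:9]`. An isopropyl group sits on C7, which also carries the methylene end C9 and is bonded to N4. N4 is double-bonded to C3, also a methylene end, with nothing on it but hydrogens. The other partner offers C5: a methyl group, a carbonyl oxygen and H5 all sit on this carbon. Two bonds must form, C9-H5 and C3-C5, and C5-H5 must break. As drawn, C3-N4 drops to a single bond, C7-N4 rises to a double bond and C9-C7 drops to a single bond. The reacting atoms C5, H5, C9, C7, N4 and C3 form a ring of six atoms at the transition state.

What should all this cost? The forecaster reasoned that C5-H5 was a strong bond and that breaking it toward the methylene end C9 would be costly. The forecaster judged that nothing in the system offered a strongly polarized driving force, so it expected the barrier to carry that full cost. The forecaster reasoned that C3-C5 had to form at a longer distance. Hydrogen transfer should therefore lead, with C5-H5 changing before C9-H5 and C3-C5 closing past the saddle. The transition state should be central, and the path should run in two stages, with the carbon-carbon bonding completing in the second.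

Such claims need testing. For the numbers that come next, energies are given in electronic energy at B3LYP-D3(BJ)/def2-SVP in the gas phase, unless something else is named, and a barrier is counted from the complex of the two partners. Likewise, bond orders are Wiberg bond orders in the IAO basis and charges are IAO charges.

Where do C9, H5, C3 and C5 stand on the climb? 25% into the stretch of the path in which the bonds change, the electronic energy at B3LYP-D3(BJ)/def2-SVP in the gas phase stands at 27.6 kcal/mol above the complex of the two partners; C9-H5 is 1.74 Å long (bond order 0.11), C3-C5 is 2.34 Å long (0.12), C5-H5 is 1.11 Å long (0.80).

Where does the transition state lie? The transition state comes at 44% of the stretch of the path in which the bonds change. As for its position, the blind forecast that the transition state would be central does not hold: judged by how far the bond changes have come, the transition state is early.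

How high is that saddle? The calculation gives a 34.3 kcal/mol barrier in electronic energy above the complex of the two partners at B3LYP-D3(BJ)/def2-SVP in the gas phase. Right beside it stands a 41.0 kcal/mol barrier in electronic energy above the complex of the two partners at ωB97M-V/def2-TZVP//B3LYP-D3(BJ)/def2-SVP in the gas phase. The blind forecast of 33.0 kcal/mol for the barrier in electronic energy above the complex of the two partners at B3LYP-D3(BJ)/def2-SVP in the gas phase was 1.3 kcal/mol too low, which counts as a hit.

Do C5-H5, C9-H5 and C3-C5 change one after the other? C5-H5 is half changed at 47% of the stretch of the path in which the bonds change, C9-H5 is half changed at 48% of that stretch, and C3-C5 is half changed at 52% of that stretch. At the transition state, C5-H5 and C9-H5 are about equally far along, and at the transition state, C9-H5 and C3-C5 are about equally far along. The blind forecast that C5-H5 would change before C9-H5 along the path stays open: the calculation does not settle it. For the shape of the path, the forecast that the path would run in two stages does not hold: the path runs in one stage.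

Past the saddle, what is left of C5-H5, and how firm are C9-H5 and C3-C5? 76% into the stretch of the path in which the bonds change, the electronic energy at B3LYP-D3(BJ)/def2-SVP in the gas phase stands at 5.2 kcal/mol above the complex of the two partners; C9-H5 is 1.10 Å long (bond order 0.88), C3-C5 is 1.96 Å long (0.73), C5-H5 is 1.86 Å long (0.06). The point at 76% of that stretch is not the path's end: its energy stands 32.2 kcal/mol above the minimum at the product end of the path. The whole step carries a reaction energy of -27.0 kcal/mol in electronic energy between the minima at the two ends of the path at B3LYP-D3(BJ)/def2-SVP in the gas phase.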